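What does it cost to get from the left side of this reaction to the right: `CN1CCC(c2ccc(OCc3ccccc3)c(C(=O)N(C[CH:2]=[CH2:4])c3cnnc[c:9]3)c2)CC1>>CN1CCC(c2ccc(OCc3ccccc3)c(C(=O)N3C[C@H:2]([CH2:4])[c:9]4cnncc43)c2)CC1`? Read the left side with me. C9 is the ring carbon that carries the unpaired electron, in a six-membered ring with two adjacent nitrogens. Its neighbour in that ring bears the amide nitrogen, and on that nitrogen sits the allyl group, with C2 as its inner alkene carbon and C4 as its terminal methylene. The amide carbonyl carries a benzene ring with a benzyloxy group and a methylpiperidinyl group, and neither group touches a reacting atom. What changes? The C2-C9 bond forms, nothing drawn breaks, and C4-C2 turns into a single bond. The new ring runs through C9, C2, the allyl methylene, the amide nitrogen and the ring carbon next to C9. In the product the unpaired electron sits on C4, outside that ring. Read left to right, the step is a five-membered ring closure by an aryl radical onto an allyl group.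

Two questions are open. How far apart are C2 and C9 in the transition state? And how long is C4-C2 there? The optimised structure shows C2-C9 at 2.31 Å at the saddle and a C4-C2 distance of 1.34 Å in the transition state. Beside those two stand a C4-C2 distance of 1.32 Å at the reactant end, a C4-C2 distance of 1.48 Å at the path's product end and a C2-C9 distance of 1.52 Å at the path's product end.

Now for the energies: gas-phase electronic energy is meant, counted from the reactant-side minimum. The source of geometries and energies is the neural network potential OrbMol v2. How high is the climb? The computation yields a barrier that comes to 1.7 kcal/mol. And where does the step finish? For the closed ring you get a reaction energy of -34.8 kcal/mol from the first minimum to the last. One starting conformer stands behind the barrier. The potential was fitted to ωB97M-V in def2-TZVPD.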